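How does this ketene take up the trifluoromethyl ketone, and how high is the climb?

Let us begin with the drawing, `COC(OC)[C:5](=[O:3])[CH:9]=[C:1]=[O:7].C[C:6](C(F)(F)F)=[O:10]>>COC(OC)[C:5]1=[CH:9][C:1](=[O:7])[O:10][C@@:6](C)(C(F)(F)F)[O:3]1`, and read off what sits where. C5 bears O3 as a ketone oxygen and also a dimethoxymethyl group. C5 is joined to C9, which carries one hydrogen and a double bond to the ketene carbon C1. C1 bears O7. On the other molecule, C6 bears a methyl group, a trifluoromethyl group and O10.

The step drawn here, read from left to right, is a [4+2] cycloaddition of an alpha-oxoketene with a carbonyl compound to a 1,3-dioxin-4-one.

Two bonds form, O3-C6 and C1-O10. The ring of the drawn product has six atoms. C5-C9 rises to a double bond. O3-C5 drops to a single bond, C9-C1 drops to a single bond and C6-O10 drops to a single bond.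

What could one guess from the structures alone? The forecaster reasoned that C1 would be the natural site for a nucleophilic oxygen, since O7 and the acyl group would pull electron density away from it. The forecaster judged that O3 would be only a modest nucleophile. The forecaster expected O10 to reach C1 ahead of O3 reaching C6. The forecaster reasoned that a positively charged species beside the trifluoromethyl group would be too unstable to pause at, so it expected a single stage with no intermediate. The forecaster thought that the trifluoromethyl group would make C6 strongly electrophilic, and it guessed the height of the barrier with that in mind. The forecaster expected a central transition state, with the new ring partly established.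

Now for the path, and two conventions to keep in mind. For the energies, barriers are counted from the complex of the two partners; unless something else is named they are given in electronic energy, in the gas phase, at B3LYP-D3(BJ)/def2-SVP. For the bonds, the charges are IAO charges and the bond orders are of Wiberg's kind, in the IAO basis.

Keep your eye on O3 and C6, and on C1 and O10. 1% into the stretch of the path in which the bonds change, the electronic energy at B3LYP-D3(BJ)/def2-SVP in the gas phase stands at 5.0 kcal/mol above the complex of the two partners; O3-C6 is 2.37 Å long (bond order 0.07), C1-O10 is 2.48 Å long (0.04).

Where does the transition state lie? The transition state lies at 47% of the stretch of the path in which the bonds change. The blind forecast that the transition state would be central does not hold: judged by how far the bond changes have come, the transition state is early.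

How high is that crest? The climb comes out as a 7.7 kcal/mol barrier in electronic energy above the complex of the two partners at B3LYP-D3(BJ)/def2-SVP in the gas phase. Beside it stands an 11.0 kcal/mol barrier in electronic energy above the complex of the two partners at ωB97M-V/def2-TZVP//B3LYP-D3(BJ)/def2-SVP in the gas phase. The blind forecast of 17.0 kcal/mol for the barrier in electronic energy above the complex of the two partners at B3LYP-D3(BJ)/def2-SVP in the gas phase was 9.3 kcal/mol too high.

Do O3-C6 and C1-O10 change together, or one after the other? The blind forecast that C1-O10 would change before O3-C6 along the path does not hold: along the path O3-C6 and C1-O10 change together. At the transition state, O3-C6 and C1-O10 are about equally far along. O3-C6 is half changed at 67% of the stretch of the path in which the bonds change, and C1-O10 is half changed at 68% of that stretch.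

How many stages does the path have? The blind forecast that the path would run in one stage holds: the path runs in one stage.

Look once more at O3-C6 and C1-O10. 73% into the stretch of the path in which the bonds change, the electronic energy at B3LYP-D3(BJ)/def2-SVP in the gas phase stands at 1.9 kcal/mol above the complex of the two partners; O3-C6 is 1.77 Å long (bond order 0.57), C1-O10 is 1.70 Å long (0.57).

The point at 73% of that stretch is not the path's end: its energy stands 22.0 kcal/mol above the minimum at the product end of the path. The calculation gives a reaction energy of -20.1 kcal/mol in electronic energy between the minima at the two ends of the path at B3LYP-D3(BJ)/def2-SVP in the gas phase.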